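`C[N:2]=[N+:9]=[N-:8].CC(=O)O[CH:7]=[C:3](C)C`

Let us start with the ring, five atoms: N2, N9 and N8 from the azide, C3 and C7 from the alkene. We draw the two partners side by side, the methyl azide `C[N:2]=[N+:9]=[N-:8]` and the enol acetate `CC(=O)O[CH:7]=[C:3](C)C`, and under them the product `CC(=O)O[C@H:7]1[N:8]=[N:9][N:2](C)[C:3]1(C)C`.

What do the drawings tell us? In the azide, N2 carries the methyl group, N9 is the central nitrogen with the formal positive charge, and N8 is the terminal nitrogen with the formal negative charge. In the alkene, C7 carries the acetoxy group and one hydrogen, and C3 carries two methyl groups. In the product, N2 is joined to C3 and N8 is joined to C7. So two bonds form: N2-C3 is a new bond, and N8-C7 is a new bond. C3-C7 drops to a single bond, and N2-N9 drops to a single bond as well. The formal charges on N9 and N8 are gone in the product, and what we have is a five-membered heterocycle with three nitrogens in a row.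

Now the questions we put on the board. How high is the climb? Where on the path does the transition state lie? How do the two new bonds stand at the reactant end of the path, and how at the product end? Does the change come in one sweep or in separate episodes?

We need conventions for what comes next: energies are given in electronic energy at B3LYP-D3(BJ)/def2-SVP in the gas phase, unless something else is named, and a barrier is counted from the complex of the two partners. Also, the bond orders are of Wiberg's kind, in the IAO basis.

We begin at the reactant end and look at the two gaps across which the ring has to close, nitrogen to carbon on each side. In the calculation, 2% into the stretch of the path in which the bonds change, the electronic energy at B3LYP-D3(BJ)/def2-SVP in the gas phase stands at 12.0 kcal/mol above the complex of the two partners; N2-C3 is 2.52 Å long (bond order 0.05), N8-C7 is 2.54 Å long (0.06).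

Next we look for the top. On the computed path, the transition state comes at 40% of the stretch of the path in which the bonds change. As for its character, judged by how far the bond changes have come, the transition state is early. The saddle point stands for a barrier of 21.4 kcal/mol in electronic energy above the complex of the two partners at B3LYP-D3(BJ)/def2-SVP in the gas phase. A second level on the same geometry yields a barrier of 26.1 kcal/mol in electronic energy above the complex of the two partners at ωB97M-V/def2-TZVP//B3LYP-D3(BJ)/def2-SVP in the gas phase.

What about the course of the bond changes? Here along the path the bonds change in one stage. For each new bond we can mark a midpoint: N2-C3 reaches half of its change at 54% of the stretch of the path in which the bonds change, and N8-C7 reaches half of its change at 50% of that stretch.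

Finally we walk to the product end and look again at the same two contacts, now as ring bonds, and at where the energy has arrived. There, 97% into the stretch of the path in which the bonds change, the electronic energy at B3LYP-D3(BJ)/def2-SVP in the gas phase stands at 12.7 kcal/mol below the complex of the two partners; N2-C3 is 1.63 Å long (bond order 0.86), N8-C7 is 1.53 Å long (0.95).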